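A: The forecaster saw the structures and the bonds that change, and it saw no number of the calculation. The step as drawn is `[NH+:2]1(CCCC1)[C@]([C@@H](Cc1ccc(Cl)cc1)Oc1ccccc1)([O-:1])OC.c1c[nH:10][c:9](=[O:8])cc1>>c1c(ccc(Cl)c1)C[C@@H](Oc1ccccc1)[C@](OC)([OH:1])[N:2]1CCCC1.c1c[c:9]([n:10]cc1)[OH:8]`.

B: What does that amount to?

A: The step is a proton relay by way of 2-pyridone which converts a zwitterionic tetrahedral adduct into the neutral one.

B: What can be read off the drawing?

A: O1 carries the negative charge and N2 the positive one, and both sit on the same carbon of the substrate. The pyridone has H10 on N10 and has O8 on C9. Two bonds form, O1-H10 and H2-O8, and two break, N2-H2 and N10-H10.

B: What height did the forecaster reason toward?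

A: In the gas phase the bare alkoxide should be very basic. The ammonium beside it should be a good acid. The forecaster reasoned that the step would have a strong driving force. It expected that driving force to keep the barrier down. It also expected the lost zero-point energy of the two stretching modes to bring the barrier down further.

B: And the two bonds that break?

A: The forecaster expected the transfer of H10 onto O1 to be the more advanced of the two because the charge demand should be greatest at that oxygen. N10-H10 should then be clearly stretched with H10 near the midpoint. The forecaster reasoned that O8 would become strongly basic only once the ring had lost H10. N2-H2 should therefore be stretched less.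

B: Now the calculation. What are the energies?

A: For all of them, energies are gas-phase free energy (low modes after Grimme, 298 K, 1 atm), measured from the minimum on the reactant side; at the start of the path the molecules form a single complex. Energies and coordinates rest on a neural network potential, OrbMol v2.

B: What does the step yield overall?

A: The step comes with a reaction energy of -1.1 kcal/mol between the path's two minima, with the products together as one complex. At this level and between these minima, the driving force is weaker than the forecaster expected.

B: And how high is the climb?

A: The calculation arrives at a barrier that comes to 1.8 kcal/mol. The blind forecast of 3.0 kcal/mol for the barrier proved 1.2 kcal/mol too high. Just one starting arrangement and conformer of the partners was followed.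

B: Take the bonds that form next.

A: Wiberg bond orders were computed with GFN2-xTB. The transition state has an O1-H10 bond order of 0.53 in the transition structure and an H2-O8 bond order of 0.23. In distances, H2-O8 in the transition state, 1.43 Å, is longer than O1-H10, 1.14 Å. Against that stand an O1-H10 distance of 1.00 Å at the path's product end and an H2-O8 distance of 1.00 Å at the path's product end.

B: What of the carbon-oxygen bond in the pyridone?

A: The saddle point carries an O8-C9 bond order of 1.37 at the transition state.

B: Now N2-H2.

A: The computed structure has an N2-H2 bond order of 0.65. Compare an N2-H2 distance of 1.05 Å in the path's first minimum with N2-H2 at 1.12 Å at the saddle. The guess of 1.15 Å for N2-H2 ended up 0.03 Å too long.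

B: And N10-H10?

A: Here the computed structure has an N10-H10 bond order of 0.34. Set an N10-H10 distance of 1.05 Å at the path's start beside N10-H10 of length 1.37 Å at the transition state. The forecast of 1.38 Å for N10-H10 ended up 0.01 Å too long. The potential imitates ωB97M-V/def2-TZVPD. To match DFT on steps of this kind, the energy of the saddle point was lowered by three tenths of a kcal/mol.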